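`COC(=O)C[C:9]#[N+:1][S-:2].NC(=O)[CH:7]=[CH2:8]>>COC(=O)C[C:9]1=[N:1][S:2][CH2:8][C@H:7]1C(N)=O`

`COC(=O)C[C:9]#[N+:1][S-:2].CS[CH:7]=[CH2:8]>>COC(=O)C[C:9]1=[N:1][S:2][CH2:8][C@@H:7]1SC`

The two reactions shown share their class: either one, taken from left to right as drawn, is a 1,3-dipolar cycloaddition of a nitrile sulfide to an alkene.

The single change between the two reactions sits on C7: the carbamoyl member carries a carbamoyl group on that carbon, the methylthio member a methylthio group, bonded through its sulfur atom. The left-hand side of each member holds two molecules. One is the same nitrile sulfide in both, with a triple bond C9-N1, a formal positive charge on N1, a formal negative charge on S2, and a methyl ester reached from C9 through a methylene group. The other is an alkene with the double bond C7-C8, in which C8 is a methylene end. The right-hand side of each member is a single molecule built around a five-membered ring that holds one nitrogen and one sulfur atom. In both members, C9-C7 and S2-C8 form. C7-C8 drops to a single bond, C9-N1 is drawn double on the right-hand side, and the formal charges on N1 and S2 are gone. No pair of atoms bonded on the left-hand side stands unbonded on the right-hand side. The changed group is attached directly to C7 on each side, so it sits on an atom whose bonds change: on the left-hand side on an alkene carbon, on the right-hand side on a ring carbon bonded to C9 and C8.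

The four reaction energies are electronic energies, computed for the gas phase; reactants and products keep the structures optimised at B3LYP-D3(BJ)/def2-SVP, at whichever level their energy is computed; reaction energies are ranked with their signs, the more negative being the lower, and not ranked at 1.0 kcal/mol or less apart; both reaction energies are defined alike: the difference between the separate, relaxed molecules of the two sides, with the left-hand side subtracted. The reaction energies at B3LYP-D3(BJ)/def2-SVP are -51.9 kcal/mol (the carbamoyl member) and -48.6 kcal/mol (the methylthio member); the two differ by 3.3 kcal/mol, with the carbamoyl member the lower. The carbamoyl member has a reaction energy of -47.2 kcal/mol at B3LYP-D3(BJ)/def2-TZVP, the methylthio member one of -44.5 kcal/mol: the carbamoyl member is lower in reaction energy by 2.7 kcal/mol. On paper, the methylthio member's reaction forwards and the carbamoyl member's backwards add up to an exchange, whose energy is the methylthio member's reaction energy less the carbamoyl member's. The shifts from B3LYP-D3(BJ)/def2-SVP to B3LYP-D3(BJ)/def2-TZVP are +4.7 kcal/mol (the carbamoyl member) and +4.1 kcal/mol (the methylthio member); with its sign, the difference is +3.3 kcal/mol before and +2.7 kcal/mol after the change, 0.6 kcal/mol apart. For 1,143 counted pairs from 638 reactions of the class, a reaction energy shifts by 3.6 kcal/mol in the median, a difference by 0.5 kcal/mol (sizes only); eight in ten differences change by 1.1 kcal/mol at most; a lower member is named at B3LYP-D3(BJ)/def2-SVP in 887 pairs; at B3LYP-D3(BJ)/def2-TZVP that member stays lower in 827, gives way in none, and the call is too close in 60; this pair was itself counted for the class. On a further pair from this class, no correction is applied: the difference at B3LYP-D3(BJ)/def2-SVP is taken over at B3LYP-D3(BJ)/def2-TZVP, and eight times out of ten that misses by 1.1 kcal/mol or less; of the 887 ranked pairs the ranking survives in 827; a difference changes by 0.5 kcal/mol in the median, a reaction energy on its own shifts by 3.6 kcal/mol: at least twice as much; the 1.1 kcal/mol reflects how the differences scatter, not how accurate either level is. The rule, applied to this pair, misses by 0.6 kcal/mol, within the 1.1 kcal/mol allowed; the carbamoyl member stays the lower member, at B3LYP-D3(BJ)/def2-SVP and at B3LYP-D3(BJ)/def2-TZVP.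

How often such an estimate holds was counted on some computed cases of the class; for further cases it may hold less often.

On the same geometries the more reliable ωB97M-V/def2-TZVP gives reaction energies of -57.2 kcal/mol for the carbamoyl member and -54.7 kcal/mol for the methylthio member.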